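`c1(ccc(Cl)cc1)-c1c(-c2ncncc2)[c:6]([CH:2]2[CH2:9][CH2:7][N:10]([C:5](=[O:3])[N:8](C)C)[CH2:4][CH2:11]2)[nH:1]n1`

Start with the rings. A piperidine hangs by the single bond C2-C6 from a pyrazole, and that pyrazole carries a pyrimidine and a chlorophenyl ring on the carbons that follow C6. Here is the molecule: `c1(ccc(Cl)cc1)-c1c(-c2ncncc2)[c:6]([CH:2]2[CH2:9][CH2:7][N:10]([C:5](=[O:3])[N:8](C)C)[CH2:4][CH2:11]2)[nH:1]n1`

The motion is a piperidine ring moving out of its chair. Read the moving atoms round the ring: C4-C11-C2-C9-C7-N10. Structures and energies come from OrbMol v2 (a neural network potential). What rides on this ring? N10 bears the carbonyl carbon C5, which holds O3 and the nitrogen N8 with its pair of methyl groups, and together these atoms make a urea. Directly across the ring, C2 bears the pyrazole through C6. Beside C6 sits the ring nitrogen that holds H1, and the pyrimidine hangs from the carbon on the other side of C6.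

The drawing leaves your questions open, so take them in turn. Where does the pyrazole stand at the start? C6 on C2 is equatorial in the starting chair. What shapes does the ring take? A chair lies at the start and a boat-like form at the end. How deep is the pucker along the way? At the saddle point the ring's puckering amplitude comes to 0.58 Å; it is 0.56 Å in the chair and 0.72 Å in the boat-like form. Can H1 on the pyrazole ever reach O3 on the urea? The distance H1···O3 comes to 1.9 Å at the saddle point, against 4.3 Å in the chair and 1.8 Å in the boat-like form. Does the urea tilt as the ring moves? The tilt about C5-N10, counted from flat, measures about 10° in the transition state.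

The potential was fitted to ωB97M-V/def2-TZVPD. Every bond stays in place from start to end, and only the shape of the ring alters. The measure is gas-phase electronic energy, from the starting form. The ring makes a climb of 5.0 kcal/mol to the saddle point. The path began from one initial conformer. Past that summit the ring settles again. The second minimum sits 1.8 kcal/mol above the first. You can also read off a return barrier of 3.2 kcal/mol. This is the first leg of a ring inversion; the way on to the other chair was not computed.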